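`C/[CH:9]=[S+:1]/[O-:7].C[C:8]#[C:4]c1ccoc1`

The ring in which the bonds change has five atoms: C9, S1 and O7 from one molecule, C8 and C4 from the other. The reaction as drawn is `C/[CH:9]=[S+:1]/[O-:7].C[C:8]#[C:4]c1ccoc1>>C[C@@H:9]1[S:1][O:7][C:8](C)=[C:4]1c1ccoc1`.

As drawn, from left to right, this step is a 1,3-dipolar cycloaddition of a sulfine (a thiocarbonyl oxide) to an alkyne.

Which bonds have to change? On the left, C9 carries a methyl group and one hydrogen and is double-bonded to S1, which bears the formal positive charge. O7 sits on sulfur and bears the formal negative charge. In the second molecule, a triple bond joins C8 and C4, with a methyl group on C8 and a furan ring on C4. The drawing calls for two new bonds, C9-C4 and O7-C8. C9-S1 drops to a single bond, and C4-C8 drops to a double bond.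

How high is the saddle point on the way to this ring? A height needs a convention: energies are given in electronic energy at ωB97M-V/def2-TZVP//B3LYP-D3(BJ)/def2-SVP in the gas phase, unless something else is named, and a barrier is counted from the separated molecules. On that footing, the step has a barrier of 21.4 kcal/mol in electronic energy above the separated molecules at ωB97M-V/def2-TZVP//B3LYP-D3(BJ)/def2-SVP in the gas phase.

Is that the one number this saddle point can carry? The structures can stay fixed while the energy on them is evaluated in other ways. On the geometries optimised at B3LYP-D3(BJ)/def2-SVP, the saddle point's and those of the minima on both sides, the barrier in electronic energy above the separated molecules in the gas phase comes to 11.5 kcal/mol at B3LYP-D3(BJ)/def2-SVP, 15.8 kcal/mol at M06-2X/6-311+G(d,p), 18.2 kcal/mol at PBE0-D3(BJ)/def2-TZVP, 24.3 kcal/mol at ωB97X-D/def2-TZVP and 21.4 kcal/mol at ωB97M-V/def2-TZVP.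

How far does each of these values stand from the one belonging to the level of the geometries? Take the three comparisons in turn. In electronic energy in the gas phase, the change from B3LYP-D3(BJ)/def2-SVP to M06-2X/6-311+G(d,p)//B3LYP-D3(BJ)/def2-SVP raises the barrier, counted from the separated molecules, by 4.3 kcal/mol. The second comparison runs the same way: in electronic energy in the gas phase, the change from B3LYP-D3(BJ)/def2-SVP to PBE0-D3(BJ)/def2-TZVP//B3LYP-D3(BJ)/def2-SVP raises the barrier, counted from the separated molecules, by 6.7 kcal/mol. The third completes the set: in electronic energy in the gas phase, the change from B3LYP-D3(BJ)/def2-SVP to ωB97X-D/def2-TZVP//B3LYP-D3(BJ)/def2-SVP raises the barrier, counted from the separated molecules, by 12.8 kcal/mol.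

Where does the step lead? Its end is the five-membered ring of `C[C:8]1=[C:4](c2ccoc2)[C@H:9](C)[S:1][O:7]1`, in which S1 is joined to both C9 and O7, and C4 and C8 are doubly bonded. The step shows a reaction energy in electronic energy between the minima at the two ends of the path at B3LYP-D3(BJ)/def2-SVP in the gas phase that comes to -52.0 kcal/mol. The path shows a reaction energy in electronic energy between the minima at the two ends of the path at ωB97M-V/def2-TZVP//B3LYP-D3(BJ)/def2-SVP in the gas phase that comes to -44.6 kcal/mol.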